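The drawing is `C[C:9](=O)[CH:7]=[C:1]=O.[CH2:6]=[CH2:3]>>C[C:9](=O)[C:1](=O)[CH:7]1[CH2:6][CH2:3]1`. The forecaster thought first of a masked carbene. It pictured the ketene carbon C7 acting as a carbene centre that would add across ethylene.

What must change? Partner A is `C[C:9](=O)[CH:7]=[C:1]=O`, which bears C1, C7 and C9, and partner B is `[CH2:6]=[CH2:3]`, which bears C3 and C6. In partner A, C7 bears one hydrogen and is joined to C1 by a double bond and to C9 by a single bond. C1 carries the ketene oxygen, and C9 carries the acetyl oxygen and the methyl group. Two new bonds, C7-C3 and C7-C6, tie the ethylene carbons to C7. A third new bond, C1-C9, ties the acetyl carbon to the former ketene carbonyl carbon, and C7-C9 breaks. C7-C1 drops to a single bond, and so does C3-C6. The product carries a cyclopropane ring and two neighbouring ketone carbonyls.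

How costly should so much change be? The forecaster reasoned that this was an addition of the cheletropic kind coupled to a shift of the acyl group. It argued that such coupled reorganisations would carry a heavy cost because the alkene would have to distort and the acyl group would have to bridge the C7-C1 edge. The forecaster thought the substituents would do little to help. Ethylene should offer no polar assistance, and the methyl group should be too remote to matter. The oxygen on C9 might stabilise a bridged acyl group somewhat. The forecaster reasoned that an acyl group would migrate more readily than an alkyl group. It also thought the cumulated carbonyl on C1 would accept the migrating group. The forecaster expected a barrier above those of typical cycloadditions.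

What should the top of the climb look like? The forecaster expected C7-C3 to be partly formed there. It expected C7-C9 to be stretched already and C9 to bridge toward C1. The forecaster concluded that bond making and bond breaking would both be advanced and that neither would be complete. It expected the transition state to sit midway between the complex and the product.

How high is the climb? The level is M06-2X/def2-TZVP//B3LYP-D3(BJ)/def2-SVP in the gas phase and the energies are given in electronic energy, unless something else is named; a barrier is counted from the complex of the two partners. The calculation arrives at a barrier of 69.2 kcal/mol in electronic energy above the complex of the two partners at M06-2X/def2-TZVP//B3LYP-D3(BJ)/def2-SVP in the gas phase. The blind forecast of 42.0 kcal/mol for the barrier in electronic energy above the complex of the two partners at M06-2X/def2-TZVP//B3LYP-D3(BJ)/def2-SVP in the gas phase lies 27.2 kcal/mol under the calculated value. Over the whole step the balance comes to a reaction energy of -18.7 kcal/mol in electronic energy between the minima at the two ends of the path at M06-2X/def2-TZVP//B3LYP-D3(BJ)/def2-SVP in the gas phase.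

Now the geometry, bond by bond, beginning on the ethylene side. The optimised structure has C7-C3 at 2.27 Å at the transition state. The forecast of 2.15 Å for C7-C3 is 0.12 Å shorter than the calculated value and counts as a hit. On the acetyl side, the link to C7 starts from C7-C9 at 1.48 Å at the reactant end of the path and reaches C7-C9 at 2.15 Å at the transition state. The forecast of 1.95 Å for C7-C9 is 0.20 Å shorter than the calculated value. The two remaining new bonds stand at C1-C9 at 1.80 Å and C7-C6 at 2.62 Å.

What passes between the two molecules? Charges are IAO charges and bond orders are Wiberg bond orders in the IAO basis, at B3LYP-D3(BJ)/def2-SVP. Partner A has the HOMO of partner A at -7.1 eV at B3LYP-D3(BJ)/def2-SVP and the LUMO of partner A at -1.8 eV at B3LYP-D3(BJ)/def2-SVP. Partner B has the HOMO of partner B at -7.5 eV at B3LYP-D3(BJ)/def2-SVP and the LUMO of partner B at 0.1 eV at B3LYP-D3(BJ)/def2-SVP. Of the two pairings, the gap from the HOMO of partner A to the LUMO of partner B at B3LYP-D3(BJ)/def2-SVP, 7.3 eV, is larger than the gap from the HOMO of partner B to the LUMO of partner A at B3LYP-D3(BJ)/def2-SVP, 5.7 eV. In the calculation, partner A has taken up 0.12 e of charge at the transition state. C1 starts with a charge of 0.46 e on C1 at the reactant end of the path and arrives at a charge of 0.31 e on C1 at the transition state. For C7 the pair is a charge of -0.39 e on C7 at the reactant end of the path and a charge of -0.31 e on C7 at the transition state.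

How far has each bond come? C7-C9 has covered 75% of the way to its product bond order, and C1-C9 has covered 54% of the way to its product bond order. On the ethylene side, C7-C3 has covered 24% of the way to its product bond order, and C7-C6 has covered 13% of the way to its product bond order. The two multiple bonds show C7-C1 with a bond order of 1.59 and C3-C6 with a bond order of 1.78. On average the four forming and breaking bonds stand at 41% of their change in bond order, with a synchronicity of 0.63 at the transition state. The path has a single stage.

Where on the path does all this leave the saddle point? The blind forecast that the transition state would be central holds: this is a central transition state.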